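A: Look at `COc1ccc(S[C@:7]2([F:6])C=CC([N+](=O)[O-])=C[N-]2)cc1>>COc1ccc(S[c:7]2ccc([N+](=O)[O-])cn2)cc1.[F-:6]`. The forecaster thought first of the fluoride: F6 would have to leave C7, and the pyridine ring would come back.

B: What can be read off the drawing itself?

A: C7 is a ring carbon that carries F6 and a sulfur, and that sulfur links to a methoxyphenyl ring. The ring nitrogen bonded to C7 bears the formal negative charge. A nitro group stands para to C7 in the six-membered ring. Only C7-F6 breaks.

B: As drawn, from left to right, this step is an elimination step of a nucleophilic aromatic substitution (the halide leaves the sigma complex).

A: Right.

B: What should that loss of fluoride cost?

A: The forecaster reasoned that the strong carbon-fluorine bond would resist cleavage. It also reasoned that a small, hard fluoride would gain only moderate stabilisation from the continuum solvent.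

B: Is anything pulling the other way?

A: The ring nitrogen and the nitro group should draw electron density away from C7, and the sulfur on C7 should help push F6 out. From this the forecaster guessed a figure for the barrier.

B: And the geometry at the top of the path?

A: The forecaster reasoned that a step running strongly downhill should reach its transition state before the bond to fluorine is entirely gone. It also reasoned that the strength of that bond would still demand a real stretch of C7-F6, and it guessed a length on those grounds. The forecaster concluded that the transition state would be neither very early nor late, and it expected a central one.

B: Now the calculation. What happens to the breaking bond?

A: The optimised structures have C7-F6 at 1.43 Å at the reactant end of the path and then C7-F6 at 1.78 Å at the transition state. The forecast of 1.85 Å for C7-F6 proved 0.07 Å too long, which counts as a hit.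

B: What about the bonding at that point?

A: By bond order is meant the Wiberg bond order in the IAO basis, by charge the IAO charge, at B3LYP-D3(BJ)/ma-def2-SVP (with p functions on hydrogen). The calculation reports C7-F6 with a bond order of 0.39 at the transition state, and C7-F6 stands at 50% of its change in bond order. The blind forecast that the transition state would be central holds: the transition state is central.

B: Where does the charge sit on the two atoms of that bond?

A: The leaving atom shows -0.38 e on F6 at the reactant end of the path and -0.64 e on F6 at the transition state. The ring carbon shows 0.31 e on C7 at the reactant end of the path and 0.21 e on C7 at the transition state.

B: Then the energies, please.

A: Here the level is ωB97M-V/def2-TZVP//B3LYP-D3(BJ)/ma-def2-SVP (with p functions on hydrogen) in a conductor-like polarizable continuum model of dimethyl sulfoxide, energies are told in electronic energy and a barrier is measured from the minimum at the reactant end of the path, save where something else is named; the geometries were optimised in that medium too. Across the whole step the path has a reaction energy of -3.4 kcal/mol in electronic energy between the minima at the two ends of the path at ωB97M-V/def2-TZVP//B3LYP-D3(BJ)/ma-def2-SVP (with p functions on hydrogen) in a conductor-like polarizable continuum model of dimethyl sulfoxide.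

B: And the climb to the transition state?

A: The computed path has a barrier of 5.2 kcal/mol in electronic energy above the minimum at the reactant end of the path at ωB97M-V/def2-TZVP//B3LYP-D3(BJ)/ma-def2-SVP (with p functions on hydrogen) in a conductor-like polarizable continuum model of dimethyl sulfoxide. The blind forecast of 7.0 kcal/mol for the barrier in electronic energy above the minimum at the reactant end of the path at ωB97M-V/def2-TZVP//B3LYP-D3(BJ)/ma-def2-SVP (with p functions on hydrogen) in a conductor-like polarizable continuum model of dimethyl sulfoxide proved 1.8 kcal/mol too high, which counts as a hit.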